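`CC(=O)c1cc[n:7][c:3]([N:2]=[N+:6]=[N-:9])c1`

The azide chain sits on C3, and its nitrogen N2 is bonded directly to that ring carbon. The chain runs N2, N6, N9, so N9 is its free end. Next to C3 in the ring stands the ring nitrogen N7. The acetyl group stands on the ring carbon opposite N7.

What do these atoms do? The step as drawn is `CC(=O)c1cc[n:7][c:3]([N:2]=[N+:6]=[N-:9])c1>>CC(=O)c1cc[n:7]2[c:3](c1)[n:2][n:6][n:9]2`. As drawn, from left to right, this step is an azide-tetrazole ring closure. One new bond forms, N7-N9, and it ties the free end of the chain to the ring nitrogen. Nothing breaks as drawn.

How hard should this be? The forecaster pictured the lone pair of N7 attacking N9. It reasoned, mistakenly, that the lowest reactant minimum would have the azide turned away from N7, whereas such an azide prefers to lie turned towards the ring nitrogen. On the forecaster's premise, swinging it back should add to the climb. The forecaster argued that the acetyl group would make N7 a weaker nucleophile and would favour the open azide. Both effects should raise the barrier and shrink the energy released. The forecaster concluded that the extra bond and the new ring would still put the product below the reactant.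

How high is the saddle point, then? What follows is electronic energy at ωB97M-V/def2-TZVP on geometries from B3LYP-D3(BJ)/def2-SVP in the gas phase wherever nothing else is named, with each barrier counted from the reactant at its lowest located minimum. For this step the calculation finds a barrier in electronic energy above the reactant at its lowest located minimum at ωB97M-V/def2-TZVP//B3LYP-D3(BJ)/def2-SVP in the gas phase that comes to 20.1 kcal/mol. The blind forecast of 23.0 kcal/mol for the barrier in electronic energy above the reactant at its lowest located minimum at ωB97M-V/def2-TZVP//B3LYP-D3(BJ)/def2-SVP in the gas phase was 2.9 kcal/mol too high.

Does the number depend on where the count begins? The minimum at the reactant end of the path is a second starting point. Counted from it, the step has a barrier in electronic energy above the minimum at the reactant end of the path at ωB97M-V/def2-TZVP//B3LYP-D3(BJ)/def2-SVP in the gas phase that comes to 20.1 kcal/mol.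

What do other levels make of the same saddle point? The barrier in electronic energy above the reactant at its lowest located minimum in the gas phase, always with the saddle point and the minima on both sides as optimised at B3LYP-D3(BJ)/def2-SVP, comes to 20.6 kcal/mol at B3LYP-D3(BJ)/def2-SVP, 17.9 kcal/mol at B3LYP-D3(BJ)/6-31G(d), 21.2 kcal/mol at M06-2X/6-31G(d), 23.6 kcal/mol at M06-2X/def2-TZVP and 20.1 kcal/mol at ωB97M-V/def2-TZVP. Three comparisons set these against the level of the geometries. Keeping the functional, going from B3LYP-D3(BJ)/def2-SVP to B3LYP-D3(BJ)/6-31G(d)//B3LYP-D3(BJ)/def2-SVP, in electronic energy in the gas phase, lowers the barrier, counted from the reactant at its lowest located minimum, by 2.7 kcal/mol. Changing functional and basis, going from B3LYP-D3(BJ)/def2-SVP to M06-2X/6-31G(d)//B3LYP-D3(BJ)/def2-SVP, in electronic energy in the gas phase, moves the barrier, counted from the reactant at its lowest located minimum, by 0.7 kcal/mol, which counts as about the same. In the third comparison, going from B3LYP-D3(BJ)/def2-SVP to M06-2X/def2-TZVP//B3LYP-D3(BJ)/def2-SVP, in electronic energy in the gas phase, raises the barrier, counted from the reactant at its lowest located minimum, by 3.0 kcal/mol.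

Where does the step lead? The path ends with a reaction energy in electronic energy between the minima at the two ends of the path at ωB97M-V/def2-TZVP//B3LYP-D3(BJ)/def2-SVP in the gas phase that comes to -5.2 kcal/mol. The step also has a reaction energy in electronic energy between the separate, relaxed molecules of the two sides at ωB97M-V/def2-TZVP//B3LYP-D3(BJ)/def2-SVP in the gas phase that comes to -5.1 kcal/mol. Beside these stands a reaction energy in electronic energy between the minima at the two ends of the path at B3LYP-D3(BJ)/def2-SVP in the gas phase that comes to 0.4 kcal/mol. The blind forecast of -4.0 kcal/mol for the reaction energy in electronic energy between the separate, relaxed molecules of the two sides at ωB97M-V/def2-TZVP//B3LYP-D3(BJ)/def2-SVP in the gas phase was 1.1 kcal/mol too high, which counts as a hit.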